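In `CC/[C:2](=[N:8]\C)[O:9][C:7](C)=O`, C2 carries an ethyl group, is double-bonded to N8 and singly bonded to O9. N8 bears a methyl group. O9 links C2 to C7, the carbonyl carbon of an acetyl group. In `CC[C:2]([N:8](C)[C:7](C)=O)=[O:9]`, the acetyl group stands on N8, while the ethyl group remains on C2 and the methyl group on N8. Two bonds must therefore exchange at C7: N8-C7 forms and O9-C7 breaks. In the same step, C2-O9 rises to a double bond and C2-N8 drops to a single bond. The saddle point of this acetyl shift and the minima on both sides were optimised at B3LYP-D3(BJ)/def2-SVP. Every other level named here is a single point on these geometries. How high is the barrier at each level, what reaction energy does each level give, and how far do the numbers differ from level to level?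

Throughout, energies are given in electronic energy at B3LYP-D3(BJ)/def2-SVP in the gas phase, unless something else is named, and a barrier is counted from the reactant at its lowest located minimum. For the level of the optimisation, the calculation places the saddle point at a 17.8 kcal/mol barrier in electronic energy above the reactant at its lowest located minimum at B3LYP-D3(BJ)/def2-SVP in the gas phase. Two single points keep the functional of the optimisation and change the basis set. One of them yields an 18.4 kcal/mol barrier in electronic energy above the reactant at its lowest located minimum at B3LYP-D3(BJ)/6-31G(d)//B3LYP-D3(BJ)/def2-SVP in the gas phase. The other yields an 18.0 kcal/mol barrier in electronic energy above the reactant at its lowest located minimum at B3LYP-D3(BJ)/def2-TZVP//B3LYP-D3(BJ)/def2-SVP in the gas phase. Two further single points change the functional as well. The first of this pair gives the step a 19.3 kcal/mol barrier in electronic energy above the reactant at its lowest located minimum at ωB97X-D/6-311+G(d,p)//B3LYP-D3(BJ)/def2-SVP in the gas phase. The second gives it a 19.6 kcal/mol barrier in electronic energy above the reactant at its lowest located minimum at ωB97X-D/def2-TZVP//B3LYP-D3(BJ)/def2-SVP in the gas phase.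

Now the reaction energies, taken in the same sequence of levels. The passage from `CC/C(=N\C)OC(C)=O` to `CCC(=O)N(C)C(C)=O` carries a -20.3 kcal/mol reaction energy in electronic energy between the separate, relaxed molecules of the two sides at B3LYP-D3(BJ)/def2-SVP in the gas phase. The first single point assigns it a -18.2 kcal/mol reaction energy in electronic energy between the separate, relaxed molecules of the two sides at B3LYP-D3(BJ)/6-31G(d)//B3LYP-D3(BJ)/def2-SVP in the gas phase. The second assigns it a -17.3 kcal/mol reaction energy in electronic energy between the separate, relaxed molecules of the two sides at B3LYP-D3(BJ)/def2-TZVP//B3LYP-D3(BJ)/def2-SVP in the gas phase. The third brings a -19.2 kcal/mol reaction energy in electronic energy between the separate, relaxed molecules of the two sides at ωB97X-D/6-311+G(d,p)//B3LYP-D3(BJ)/def2-SVP in the gas phase. The fourth brings a -18.0 kcal/mol reaction energy in electronic energy between the separate, relaxed molecules of the two sides at ωB97X-D/def2-TZVP//B3LYP-D3(BJ)/def2-SVP in the gas phase.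

What remains is the size of each shift in the barrier, set against the level of the optimisation. For the first single point, going from B3LYP-D3(BJ)/def2-SVP to B3LYP-D3(BJ)/6-31G(d)//B3LYP-D3(BJ)/def2-SVP, in electronic energy in the gas phase, moves the barrier, counted from the reactant at its lowest located minimum, by 0.6 kcal/mol, which counts as about the same. For the second, going from B3LYP-D3(BJ)/def2-SVP to B3LYP-D3(BJ)/def2-TZVP//B3LYP-D3(BJ)/def2-SVP, in electronic energy in the gas phase, moves the barrier, counted from the reactant at its lowest located minimum, by 0.3 kcal/mol, which counts as about the same. Turning to the third, going from B3LYP-D3(BJ)/def2-SVP to ωB97X-D/6-311+G(d,p)//B3LYP-D3(BJ)/def2-SVP, in electronic energy in the gas phase, raises the barrier, counted from the reactant at its lowest located minimum, by 1.5 kcal/mol. For the fourth, going from B3LYP-D3(BJ)/def2-SVP to ωB97X-D/def2-TZVP//B3LYP-D3(BJ)/def2-SVP, in electronic energy in the gas phase, raises the barrier, counted from the reactant at its lowest located minimum, by 1.8 kcal/mol.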